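The ring of atoms in which the bonds change has six members, four carbons from one molecule and two from the other: `C[C:6]1=[CH:2]C[CH:9]=[CH:1]1.N#C[C:8]#[CH:4]>>C[C:6]1=[CH:1][C@H:9]2C[C@@H:2]1[CH:4]=[C:8]2C#N`. The four are C2, C6, C1 and C9 of a cyclopentadiene, a five-membered carbon ring whose remaining atom is a methylene group standing between C2 and C9. Its double bonds, C2-C6 and C1-C9, are joined through the single bond C6-C1, and a methyl group sits on C6, the neighbour of C2. The other two are C4 and C8, the carbons of the triple bond in cyanoacetylene; C4 carries a hydrogen and C8 carries the cyano group. C2 and C9 are the ends of the diene, and each takes one alkyne carbon: the bond C2-C4 forms at one end and the bond C9-C8 at the other. C2-C6 and C1-C9 each drop to a single bond, C6-C1 rises to a double bond, and C4-C8 goes from a triple to a double bond. What is new in the product is a six-membered carbon ring, in which C2 and C9, each with one hydrogen, are now bonded to three carbons.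

36 reactions that we have computed ourselves make up a card (a summary in numbers, counted over reactions of one class) of this reaction's class: each is, as drawn, a Diels-Alder reaction with an alkyne as the dienophile; they all pair cyanoacetylene or dicyanoacetylene with a cyclopentadiene or a furan that bears one group, or with a 1,3-butadiene that bears one or two groups; their size: 10 to 11 non-hydrogen atoms in all. At ωB97M-V/def2-TZVP//B3LYP-D3(BJ)/def2-SVP in the gas phase, all energies are electronic; a barrier counts from the separated molecules. From 15.7 kcal/mol to 22.2 kcal/mol run the middle eight tenths of the card's barriers; the median of all is 17.5 kcal/mol. On its own members, one left out at a time, the card's estimate errs by 2.0 kcal/mol on the mean and stays within two kcal/mol for 64% of them. Left out in its turn, this reaction is given 17.5 kcal/mol. Computed, this reaction's barrier comes to 15.7 kcal/mol. The range of eight in ten of the card's barriers has this one at its lower edge, within 0.1 kcal/mol of that end. The estimate came out 1.8 kcal/mol too high, a miss about as large as the card's mean error of 2.0 kcal/mol. The card tells the two forming bonds by their length: in each of its reactions the shorter one and the longer one; at the saddle point, for the shorter forming bond (C2-C4 here) the card's middle eight tenths run from 1.97 Å to 2.21 Å, the card's estimate is 2.07 Å, the calculated length 2.04 Å; for the longer forming bond (C9-C8 here) the card's middle eight tenths run from 2.37 Å to 2.76 Å, the card's estimate is 2.50 Å, the calculated length 2.58 Å.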